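Let us put the step on the board and read the bonds to be made and broken straight off it: `Cl[C:3]1=[CH:1]C[CH:5]=[CH:7]1.C/[N:8]=[CH:2]/C1CCC1>>C[N:8]1[C@H:5]2C[C@H:1]([C:3](Cl)=[CH:7]2)[C@H:2]1C1CCC1`. Two bonds form, C1-C2 and C5-N8. C1 and C5 are the ends of the diene in the five-membered carbon ring, joined to each other through the ring's methylene carbon, and chlorine stands on C3. C2 and N8 are the two atoms of the carbon-nitrogen double bond, with the cyclobutyl group on C2 and a methyl group on N8. Of the bonds already there, C1-C3 and C7-C5 each drop to a single bond, C3-C7 rises to a double bond, and C2-N8 drops to a single bond. In the product the methylene carbon bridges C1 and C5.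

The step drawn here, read from left to right, is a hetero-Diels-Alder reaction of a diene with a heterodienophile.

We have one saddle point for this step, optimised together with the minima on both sides at B3LYP-D3(BJ)/def2-SVP. At that saddle point the reacting atoms form a ring of six atoms, and its shape is exo. Every other level we talk about today is a single point on those same geometries. A barrier belongs to some level, and so we ask of this one: how far does its value differ from level to level? What happens when we change the basis set and keep the functional? What happens on a second functional? Unless something else is named, barriers are counted from the separated molecules and given in electronic energy, in the gas phase, at B3LYP-D3(BJ)/def2-SVP.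

Now the shifts, taken outward from the geometry's own level, one name at a time. For the change of basis set alone, from B3LYP-D3(BJ)/def2-SVP to B3LYP-D3(BJ)/6-31G(d)//B3LYP-D3(BJ)/def2-SVP the barrier, counted from the separated molecules, moves by 0.4 kcal/mol: the two values count as about the same; both barriers are in electronic energy in the gas phase. For the other level on that basis set, from B3LYP-D3(BJ)/def2-SVP to B3LYP/6-31G(d)//B3LYP-D3(BJ)/def2-SVP the barrier, counted from the separated molecules, rises by 10.7 kcal/mol; both barriers are in electronic energy in the gas phase. With a second functional on the basis set of the geometry's own level, from B3LYP-D3(BJ)/def2-SVP to ωB97X-D/def2-SVP//B3LYP-D3(BJ)/def2-SVP the barrier, counted from the separated molecules, rises by 2.8 kcal/mol; both barriers are in electronic energy in the gas phase. And for that second functional on the remaining basis set, from B3LYP-D3(BJ)/def2-SVP to ωB97X-D/def2-TZVP//B3LYP-D3(BJ)/def2-SVP the barrier, counted from the separated molecules, rises by 6.5 kcal/mol; both barriers are in electronic energy in the gas phase.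

Now the barriers themselves, in that same order. Our starting point on the board is a barrier that comes to 18.0 kcal/mol above the separated molecules, in electronic energy at B3LYP-D3(BJ)/def2-SVP in the gas phase. With the basis set changed, we write down a barrier that comes to 17.6 kcal/mol above the separated molecules, in electronic energy at B3LYP-D3(BJ)/6-31G(d)//B3LYP-D3(BJ)/def2-SVP in the gas phase. Its neighbour on that basis set has a barrier that comes to 28.7 kcal/mol above the separated molecules, in electronic energy at B3LYP/6-31G(d)//B3LYP-D3(BJ)/def2-SVP in the gas phase. The second functional brings a barrier that comes to 20.8 kcal/mol above the separated molecules, in electronic energy at ωB97X-D/def2-SVP//B3LYP-D3(BJ)/def2-SVP in the gas phase. On the remaining basis set, that functional has a barrier that comes to 24.5 kcal/mol above the separated molecules, in electronic energy at ωB97X-D/def2-TZVP//B3LYP-D3(BJ)/def2-SVP in the gas phase.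

One question remains: how far apart do the two sides of the step lie at each of these levels? We open with a reaction energy of -17.8 kcal/mol between the separate, relaxed molecules of the two sides, in electronic energy at B3LYP-D3(BJ)/def2-SVP in the gas phase. The change of basis set takes us to a reaction energy of -17.3 kcal/mol between the separate, relaxed molecules of the two sides, in electronic energy at B3LYP-D3(BJ)/6-31G(d)//B3LYP-D3(BJ)/def2-SVP in the gas phase. Beside it we write a reaction energy of -6.9 kcal/mol between the separate, relaxed molecules of the two sides, in electronic energy at B3LYP/6-31G(d)//B3LYP-D3(BJ)/def2-SVP in the gas phase. The second functional brings a reaction energy of -24.7 kcal/mol between the separate, relaxed molecules of the two sides, in electronic energy at ωB97X-D/def2-SVP//B3LYP-D3(BJ)/def2-SVP in the gas phase. The board ends with a reaction energy of -18.0 kcal/mol between the separate, relaxed molecules of the two sides, in electronic energy at ωB97X-D/def2-TZVP//B3LYP-D3(BJ)/def2-SVP in the gas phase.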